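The reactant end of the path holds two molecules and neither of the new bonds: `[CH2:6]=[N+:2]=[N-:7].C[N:4]=[CH2:8]>>C[N:4]1[N:7]=[N:2][CH2:6][CH2:8]1`.

The step drawn here, read from left to right, is a 1,3-dipolar cycloaddition of a diazo compound to an imine.

On the left, C6 is a methylene end, double-bonded to the central nitrogen N2, and N2 is joined in turn to the terminal nitrogen N7. N2 carries the formal positive charge and N7 the formal negative one. In the other molecule, C8 is also a methylene end, double-bonded to N4, and N4 bears a methyl group.

On the right, the two molecules have become one. Two bonds form: C6-C8 joins the two carbons, and N7-N4 joins the terminal nitrogen of one molecule to the imine nitrogen of the other. The drawn product holds a five-membered ring, running N4, N7, N2, C6, C8 and back to N4. N4 is bonded there to three atoms: the methyl carbon, C8 and N7. C6 is bonded to N2 and C8, and both carbons are ring methylene groups. C6-N2 drops to a single bond, and so does C8-N4. The formal charges on N2 and N7 are gone from the drawing.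

So much stands in the structures; the rest comes from the calculation. Energies are given in electronic energy at B3LYP-D3(BJ)/def2-SVP in the gas phase and a barrier is counted from the complex of the two partners, unless something else is named. The bond orders are of Wiberg's kind, in the IAO basis.

The four atoms to watch are C6, C8, N7 and N4, the ends of the two new bonds. How far apart do they stand, and what bond orders join them, on the reactant side of the path? The point at 2% of the stretch of the path in which the bonds change has an electronic energy at B3LYP-D3(BJ)/def2-SVP in the gas phase of 9.0 kcal/mol above the complex of the two partners, with 2.62 Å for C6-C8 (bond order 0.07), 2.61 Å for N7-N4 (0.04).

At the transition state, C6, N2, N7, N4 and C8 form a ring of five atoms. Where along the path does this transition state lie? The transition state lies at 39% of the stretch of the path in which the bonds change. How far have the bond changes come there? Judged by how far the bond changes have come at the transition state, 35% on average (under 40% early, over 60% late), the transition state is early; the per cent of the stretch says where it lies on the way, which is another measure.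

How high is this transition state? The calculation gives a barrier of 20.5 kcal/mol at B3LYP-D3(BJ)/def2-SVP in the gas phase, in electronic energy, above the complex of the two partners. Beside it stands a barrier of 21.8 kcal/mol at ωB97M-V/def2-TZVP//B3LYP-D3(BJ)/def2-SVP in the gas phase, in electronic energy, above the complex of the two partners. The path has a single stage.

What do C6-C8 and N7-N4 show beyond the transition state? The point at 49% of the stretch of the path in which the bonds change has an electronic energy at B3LYP-D3(BJ)/def2-SVP in the gas phase of 18.3 kcal/mol above the complex of the two partners, with 1.93 Å for C6-C8 (bond order 0.64), 2.15 Å for N7-N4 (0.43). At 49% of that stretch the path is not yet at its end: the energy there lies 42.1 kcal/mol above the minimum at the product end of the path. The step has a -23.8 kcal/mol reaction energy at B3LYP-D3(BJ)/def2-SVP in the gas phase, in electronic energy, between the minima at the two ends of the path.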